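Bonds to sort out in `c1ccc([C:8]2=[N:6][C@H:5](c3ccccn3)[CH2:3]2)cc1>>c1ccc([C:8](/[N:6]=[CH:5]\c2ccccn2)=[CH2:3])cc1`: C3-C5 has to break, C3-C8 rises to a double bond, N6-C5 rises to a double bond, and C8-N6 drops to a single bond. Now the reactant atom by atom. C8 carries the phenyl group and is double-bonded to N6, N6 is single-bonded to C5, C5 carries a hydrogen and the pyridine ring and is bonded to C3, and C3 carries two hydrogens and is bonded back to C8. The reactant has three rings: the phenyl ring, the pyridine ring and a four-membered ring with one nitrogen. The product has two rings, the phenyl ring and the pyridine ring, and these are drawn alike on both sides. In the product the atoms run in an open chain, C3, C8, N6, C5, with the phenyl group still on C8 and the pyridine ring still on C5. C3 is now a methylene end. C8 keeps C3 and N6 as neighbours on both sides of the reaction, and what differs is which of the two it is double-bonded to. N6 likewise keeps C8 and C5 as neighbours, and its double bond moves from C8 to C5. C5 is a stereocentre in the reactant; in the product it is a carbon with one hydrogen in the N6-C5 double bond, whose geometry is drawn.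

The step drawn here, read from left to right, is a four-electron ring opening of a 1-azetine.

Conventions for later: the level is B3LYP-D3(BJ)/def2-SVP in the gas phase and the energies are given in electronic energy, unless something else is named; a barrier is counted from the minimum at the reactant end of the path. Likewise, bond orders are Wiberg bond orders in the IAO basis.

The bond to watch along the path is C3-C5, and the atoms to keep an eye on are C3 and C5. 4% into the stretch of the path in which the bonds change, the electronic energy at B3LYP-D3(BJ)/def2-SVP in the gas phase stands at 13.2 kcal/mol above the minimum at the reactant end of the path; C3-C5 is 1.74 Å long (bond order 0.90).

Where does the transition state lie? The transition state lies at 43% of the stretch of the path in which the bonds change. Judged by how far the bond changes have come, the transition state is central. And at which point of the stretch is C3-C5 half changed? C3-C5 is half changed at 44% of the stretch of the path in which the bonds change.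

How high is the transition state? The calculation gives a barrier in electronic energy above the minimum at the reactant end of the path at B3LYP-D3(BJ)/def2-SVP in the gas phase that comes to 34.7 kcal/mol. Beside it stands a barrier in electronic energy above the minimum at the reactant end of the path at ωB97M-V/def2-TZVP//B3LYP-D3(BJ)/def2-SVP in the gas phase that comes to 39.2 kcal/mol.

Back to C3 and C5. 51% into the stretch of the path in which the bonds change, the electronic energy at B3LYP-D3(BJ)/def2-SVP in the gas phase stands at 33.6 kcal/mol above the minimum at the reactant end of the path; C3-C5 is 2.23 Å long (bond order 0.40).

Mind that the point at 51% of that stretch is not the path's end: its energy stands 35.1 kcal/mol above the minimum at the product end of the path. For the step, the calculation finds a reaction energy of -1.5 kcal/mol in electronic energy between the minima at the two ends of the path at B3LYP-D3(BJ)/def2-SVP in the gas phase. With the geometries unchanged, a better level, ωB97M-V/def2-TZVP, gives this step a reaction energy of +3.5 kcal/mol. In electronic energy the step is therefore uphill, not downhill.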